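`COC(=O)[C:4]1=[CH:2][CH:3]=[CH:8][S:1][C:6]1(C)C`

Trust the drawing first and nothing else. The ring has six atoms: S1, C8, C3, C2, C4 and C6. C6 is the saturated ring carbon; it carries two methyl groups and stands between S1 and C4. C4 carries the ester group, and C2, C3 and C8 each carry one hydrogen. C4-C2 and C3-C8 are drawn double in the ring. The step as drawn is `COC(=O)[C:4]1=[CH:2][CH:3]=[CH:8][S:1][C:6]1(C)C>>COC(=O)[C:4](/[CH:2]=[CH:3]\[CH:8]=[S:1])=[C:6](C)C`. S1-C6 breaks. C6-C4, C2-C3 and S1-C8 rise to double bonds, while C4-C2 and C3-C8 drop to single bonds. On the right, S1 is bonded to C8 alone, and C6 keeps its two methyl groups.

The step drawn here, read from left to right, is a six-electron ring opening of a 2H-thiopyran, in which the bond from sulfur to the saturated ring carbon breaks, to an open-chain thiocarbonyl compound with a cis middle double bond.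

From these structures one would expect the carbon-sulfur bond S1-C6 to be weak. The two methyl groups on C6 should help the break as well. The forecaster reasoned that the poor carbon-sulfur double bond and a loss of cyclic conjugation should push the other way, though the second premise is mistaken: with C6 saturated, the ring has no cyclic conjugation to lose. From that balance the forecaster guessed a figure for the barrier. The forecaster expected the opening to cost energy, so it reasoned that the transition state should lie toward the product side. The forecaster assumed one smooth stage through a single saddle, since a pericyclic step should be concerted.

Now the calculation has to answer for each of these claims. Energies are given in electronic energy at B3LYP-D3(BJ)/def2-SVP in the gas phase and a barrier is counted from the minimum at the reactant end of the path, unless something else is named. Bond orders are Wiberg bond orders in the IAO basis.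

What does S1-C6 measure near the start of the stretch? 2% of the way along the stretch of the path in which the bonds change, the electronic energy at B3LYP-D3(BJ)/def2-SVP in the gas phase lies 6.5 kcal/mol above the minimum at the reactant end of the path; S1-C6 measures 1.97 Å (bond order 0.89).

Where does the transition state lie? 67% of the stretch of the path in which the bonds change lies before the transition state. As for its position on the scale of bond change, the blind forecast that the transition state would be late holds: judged by how far the bond change has come at the transition state, 79% (under 40% early, over 60% late), the transition state is late; the per cent of the stretch says where it lies on the way, which is another measure.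

How far along is S1-C6 at its midpoint? S1-C6 is half changed at 45% of the stretch of the path in which the bonds change.

And the shape of the path? The blind forecast that the path would run in one stage does not hold: the path runs in two stages through a single transition state, with no minimum between them.

What does S1-C6 measure beyond the transition state? 75% of the way along the stretch of the path in which the bonds change, the electronic energy at B3LYP-D3(BJ)/def2-SVP in the gas phase lies 22.7 kcal/mol above the minimum at the reactant end of the path; S1-C6 measures 2.82 Å (bond order 0.16).

The point at 75% of that stretch is not the path's end: its energy stands 2.1 kcal/mol above the minimum at the product end of the path. The calculation finds a reaction energy of 20.6 kcal/mol in electronic energy between the minima at the two ends of the path at B3LYP-D3(BJ)/def2-SVP in the gas phase.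

How high is the barrier? The computed answer is a barrier of 29.8 kcal/mol in electronic energy above the minimum at the reactant end of the path at ωB97M-V/def2-TZVP//B3LYP-D3(BJ)/def2-SVP in the gas phase, and beside it stands a barrier of 22.8 kcal/mol in electronic energy above the minimum at the reactant end of the path at B3LYP-D3(BJ)/def2-SVP in the gas phase. The blind forecast of 27.0 kcal/mol for the barrier in electronic energy above the minimum at the reactant end of the path at B3LYP-D3(BJ)/def2-SVP in the gas phase turned out 4.2 kcal/mol too high.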